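Here is the step as drawn: `C/[C:6](=[CH:2]/[CH:5]=[N:1]/c1ccco1)[O:4][SiH:3](C)C>>C[C:6](/[CH:2]=[CH:5]\[N:1](c1ccco1)[SiH:3](C)C)=[O:4]`. The step drawn here, read from left to right, is a 1,5-shift of a silyl group from oxygen to nitrogen.

Start with what sits on the atoms that react. Si3 carries one hydrogen and two methyl groups, and in the starting material it is tied to O4. O4 sits on C6, which also carries a methyl group and has a double bond to C2. C2 bears one hydrogen and has a single bond to C5. C5 bears one hydrogen and has a double bond to N1. N1 carries a furan ring, joined through the ring carbon next to the ring oxygen. That ring has five atoms, four carbons and one oxygen, and it is drawn unchanged on both sides of the arrow. The starting material is therefore a silyl enol ether and an imine joined in one chain: O4, C6, C2, C5, N1. As drawn, O4 and C5 stand on the same side of the C2-C6 double bond.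

Across the arrow, silicon changes partners: O4-Si3 breaks and N1-Si3 forms. The double bonds of the chain change places. C6-O4 rises to a double bond and C5-C2 rises to a double bond, while C2-C6 drops to a single bond and N1-C5 drops to a single bond. What is new in the product is a methyl ketone at one end of the chain and, at the other, a nitrogen bearing the silyl group, the furan ring and C5. C6 and N1 are drawn cis across the new C2-C5 double bond.

Counted from the reactant at its lowest located minimum; in this class one molecule passes through the saddle point; all at B3LYP-D3(BJ)/def2-SVP in the gas phase, the geometries and harmonic frequencies too. Added here is the change in zero-point energy, the energy that a molecule's vibrations keep even at absolute zero. A correction of +0.5 kcal/mol leads from 8.0 kcal/mol in electronic energy to 8.5 kcal/mol with zero-point energy. 46 reactions counted for the class: a median correction of +0.5 kcal/mol, four in five between +0.3 kcal/mol and +0.9 kcal/mol. For a further reaction of the class: its electronic barrier plus 0.5 kcal/mol, margin 0.4 kcal/mol: enough in at least four of five counted reactions. For this reaction the sum is 8.5 kcal/mol, the computed barrier 8.5 kcal/mol: a gap of 0.0 kcal/mol, inside the margin.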